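`N#C[C:8]1=[CH:2][CH:1]=[CH:4][CH2:6][S:3](=O)(=O)[CH2:5]1`

Start at the reacting atoms: S3 carries two oxygens and has two ring neighbours, the methylene carbons C5 and C6. The cyano group sits on C8, the ring neighbour of C5, and C4, the ring neighbour of C6, carries one hydrogen. The step as drawn: `N#C[C:8]1=[CH:2][CH:1]=[CH:4][CH2:6][S:3](=O)(=O)[CH2:5]1>>N#C[C:8](/[CH:2]=[CH:1]\[CH:4]=[CH2:6])=[CH2:5].O=[S:3]=O`. The step drawn here, read from left to right, is a cheletropic loss of sulfur dioxide from a 2,7-dihydrothiepine 1,1-dioxide to a hexa-1,3,5-triene whose middle double bond is cis along the chain. Reactant, for my notes: a seven-membered ring of six carbons and one sulfur, with double bonds between C8 and C2 and between C1 and C4. Products: an open chain of six carbons, running C5, C8, C2, C1, C4, C6 with the methylene carbons at its two ends, plus sulfur dioxide, which holds S3 and its two oxygens. Two bonds break, C6-S3 and C5-S3, both at the sulfur, and the ring opens. Along the carbons, C6-C4 rises to a double bond, C4-C1 drops to a single bond, C1-C2 rises to a double bond, C2-C8 drops to a single bond, and C8-C5 rises to a double bond. The zero of every barrier is the reactant at its lowest located minimum; the level is B3LYP-D3(BJ)/def2-SVP throughout, and the kind of energy is electronic; nothing was optimised in a solvent model: the gas-phase geometries are kept, and the energy in such a model is computed on them as they are. In the gas phase this step's barrier is 21.0 kcal/mol; in a conductor-like polarizable continuum model of toluene it is 22.0 kcal/mol; that makes a shift of +1.0 kcal/mol. Taking the 137 counted steps of the class together, the median shift of the barrier is +0.6 kcal/mol; eight of ten lie between +0.1 kcal/mol and +0.8 kcal/mol; this step, itself counted, lies above that span. As for a further step of this class, the class's rule gives that step's barrier in the conductor-like model of toluene as the one in the gas phase plus 0.6 kcal/mol; the margin that goes with the estimate is 0.5 kcal/mol, the farthest that the span runs from its median; no error of a continuum model is in that margin, only the spread of the shift; at 0.5 kcal/mol the margin is over half of the median's 0.6 kcal/mol: the rule says which way the barrier shifts rather than how far. For the step at hand, 21.0 kcal/mol plus 0.6 kcal/mol gives 21.6 kcal/mol; in the conductor-like model of toluene the calculation finds 22.0 kcal/mol; the two lie 0.4 kcal/mol apart, inside the margin; without the 0.6 kcal/mol of the rule the gap is 1.0 kcal/mol; a step past the span's end nearer the median may still be inside the margin, which goes by the longer side. B3LYP-D3(BJ)/def2-SVP puts this step's gas-phase barrier too low: on the same geometries ωB97M-V/def2-TZVP gives 36.9 kcal/mol.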